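A: On the drawing, `c12C(N(S(=O)(=O)Nc1cccc2)COC[C:3]#[CH:5])=O.C1CCCC([N:9]=[N+:2]=[N-:4])C1>>O(CN1S(=O)(=O)Nc2ccccc2C1=O)C[c:3]1[n:9](C2CCCCC2)[n:2][n:4][cH:5]1`, C3 carries a methylene group, and an ether oxygen links that group to a second methylene on the ring nitrogen. C5 carries a single hydrogen. In the azide, N9 carries the cyclohexyl ring and N4 is the terminal nitrogen.

B: Which bonds have to form?

A: C5-N4 forms and C3-N9 forms. The product carries a new five-membered ring, with the cyclohexyl ring on one of its nitrogens. As drawn, the step is a cycloaddition of an azide to a terminal alkyne that gives the 1,5-triazole.

B: What would one expect for the barrier from the structures?

A: The forecaster was given the drawings, the changing bonds, the method and the questions, and no number. The forecaster judged the alkyne to be essentially unactivated. It reasoned that the ring several atoms away should exert only a weak inductive pull. The barrier should then resemble that of a simple alkyl azide with a propargyl ether. The forecaster expected most of the cost to lie in bending the azide and the alkyne. It thought that the long new bonds would repay little of that cost. The forecaster expected the cyclohexyl group to push against the propargylic methylene and add slightly to the barrier.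

B: And the two new bonds?

A: The forecaster thought N9 the more eager end of the azide, which would normally give it the shorter bond. It reasoned that both partners at that end bear substituents. The cyclohexyl group should hold C3-N9 back. The unhindered C5 should approach the slim N4 more closely.

B: What does the optimised transition state have?

A: It shows 2.09 Å for C5-N4 and 2.14 Å for C3-N9 at the transition state. On the terminal side, the forecast of 2.14 Å for C5-N4 ended up 0.05 Å too long. The guess of 2.22 Å for C3-N9 turned out 0.08 Å too long.

B: How far have those bonds formed there?

A: Wiberg bond orders and charges stem from GFN2-xTB. The saddle point has C5-N4 with a bond order of 0.31 at the saddle point and C3-N9 with a bond order of 0.26.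

B: And inside the alkyne and the azide?

A: There the calculation finds C5-C3 with a bond order of 2.56, N9-N2 with a bond order of 1.55 and N2-N4 with a bond order of 1.97.

B: How high is the climb?

A: The zero is the complex of the two partners, in gas-phase electronic energy. Both geometries and energies were computed with the neural network potential OrbMol v2. The potential aims to copy ωB97M-V with def2-TZVPD. A small network taught on like steps at the potential's target DFT level corrected both geometries and energies. This step has an activation barrier of 23.2 kcal/mol. The blind guess of 23.0 kcal/mol for the barrier was 0.2 kcal/mol too low. The start is one located arrangement of the partners, in one conformer, which need not be the lowest.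

B: And the product?

A: In energy, the step comes with a reaction energy of -71.7 kcal/mol from one end of the path to the other. The computed structure has C5-N4 measuring 1.35 Å at the product end of the path and C3-N9 at 1.35 Å in the path's last minimum. The drawing leaves out a hydrogen bond from a hydrogen on nitrogen of the substrate to N4, present at the start and at the saddle point.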